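`N[c:2]1o[cH:5][cH:10][c:6]1N>>N[C:2]12O[CH:5]1[CH:10]=[C:6]2N` is the first reaction, and these notes start with its four named atoms. The reactant is `N[c:2]1o[cH:5][cH:10][c:6]1N`. It is a furan, a five-membered ring of four carbons and one oxygen, with two amino groups on neighbouring carbons. C2 is bonded to the ring oxygen and carries one amino group. C6 is bonded to C2 and to C10 and carries the other amino group. C10 is a ring carbon with one hydrogen, bonded to C6 and to C5. C5 also has one hydrogen, and it is the other carbon bonded to the ring oxygen. Every ring carbon has a label; the oxygen and the two nitrogens have none.

Now what changes. C2-C5 forms, a bond across the ring between the two carbons that share the oxygen. C2-C6 drops to a single bond, C6-C10 rises to a double bond, and C5-C10 drops to a single bond. Nothing breaks. The product `N[C:2]12O[CH:5]1[CH:10]=[C:6]2N` is bicyclic. The oxygen and its two carbons make a three-membered ring, an epoxide. The four carbons make a four-membered ring with one double bond, and the two rings share the new bond. C2 keeps its amino group and is now bonded to four atoms other than hydrogen. C6 keeps its amino group too and stands on the double bond to C10.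

`C[C@@H:12]1[C@@H:13]2[CH:4]=CC[C@@H:1]21>>C/[CH:12]=[CH:1]\CC=[C:4]=[CH2:13]` is the second reaction. Its reactant `C[C@@H:12]1[C@@H:13]2[CH:4]=CC[C@@H:1]21` is a hydrocarbon of two fused rings. A three-membered ring and a five-membered ring share one bond, the five-membered ring holds one double bond, and a methyl group stands on the carbon of the three-membered ring that lies outside the five-membered one. C12 is that methyl-bearing carbon. C13 and C1 are the two carbons that belong to both rings. C4 is the alkene carbon bonded to C13, and H4 is the hydrogen on C4. The other alkene carbon and the methylene group that links it to C1 bear no label.

The changes here: C4-H4 breaks, C12-C13 breaks and C1-C13 breaks, three bonds in all. C13-H4 forms, the one new bond. C4-C13 rises to a double bond and C12-C1 rises to a double bond. C13 leaves the three-membered ring, stays bonded to C4 and receives H4 from it. The product `C/[CH:12]=[CH:1]\CC=[C:4]=[CH2:13]` is an open chain of seven carbons; both rings are gone. At one end is an allene: C4 holds two double bonds, one to C13 and one to its unlabelled neighbour, and C13 is the terminal carbon with two hydrogens, the former H4 among them. Then comes the methylene group, then the alkene of C1 and C12, with the methyl group still on C12.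

Side by side, read off the drawings. Each reaction rearranges the atoms of a single molecule, and a three-membered ring is in play in each. The first reaction turns one ring into two; the second reaction turns two rings into an open chain. The furan carries oxygen and nitrogen, the other molecule is carbon and hydrogen throughout. Bonds to hydrogen, counted off the drawings: the diaminofuran has six, four on the two nitrogens and two on ring carbons; the hydrocarbon has ten, all on carbon.

Going through the changing bonds of the furan and of the bicyclic hydrocarbon, in the second reaction a hydrogen is among the atoms whose bonds form or break, in the first reaction none is; both start from one molecule and end as one.

All barriers here stand at ωB97M-V/def2-TZVP on geometries from B3LYP-D3(BJ)/def2-SVP in the gas phase; each barrier is counted from the minimum at the reactant end of the path. Temperature 298.15 K; zero-point and thermal terms from a frequency calculation at B3LYP-D3(BJ)/def2-SVP. From electronic energy to free energy, the first reaction's barrier in kcal/mol reads 88.7 (electronic energy), 85.7 (zero-point energy added), 85.9 (enthalpy), 85.4 (free energy, harmonic, 1 atm), 85.5 (free energy, low modes after Grimme, 1 M). The barrier of the second reaction, kind by kind, in kcal/mol: 90.4 (electronic energy), 84.2 (with zero-point energy), 85.4 (enthalpy), 82.3 (free energy, harmonic, 1 atm), 82.7 (free energy, low modes after Grimme, 1 M). Moving the standard state from 1 atm to 1 M leaves both free-energy barriers as they are: in each reaction one species goes in and one saddle point comes out. What is left of the last step once the standard state is set aside, +0.1 in the first reaction and +0.4 kcal/mol in the second, is the low modes' treatment after Grimme.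

For the furan on its way to the epoxide and the bicyclic hydrocarbon on its way to the allene, zero-point energy shifts the second reaction's barrier by -6.2 and the first reaction's by -3.0 kcal/mol; 3.2 kcal/mol lies between the two steps, and the lower one is the second reaction's. With the bonds to hydrogen counted off the drawings, above 2,500 cm-1 the first reaction has six modes in the reactant and six at the saddle point, the second ten and nine; in both the first count equals the number of bonds to hydrogen atoms. Splitting each molecule's bonds into those to hydrogen and the rest, the modes above 2,500 cm-1 move the first reaction's barrier by -0.2 and the second's by -4.8 kcal/mol: the second reaction's part is the lower by 4.6 kcal/mol; all other modes together move the first's by -2.8 and the second's by -1.4 kcal/mol. Here the hydrocarbon is the one with a hydrogen on the move, and as in 79 of 100 pairs of this kind, the reaction with a hydrogen among the atoms whose bonds form or break has the lower zero-point step. The modes above 2,500 cm-1 are the stretches of the bonds to hydrogen; in the second reaction the hydrogen whose bond breaks has no such stretch at the saddle point, and that stretch's zero-point energy comes off the barrier. Beside other one-molecule rearrangements of the heavy-atom skeleton, the first reaction's zero-point step, -3.0 kcal/mol, lies between the first and the last tenth of the 5,257 reactions from one molecule with no hydrogen among the atoms whose bonds form or break: median -1.9, first and last tenth -3.3 and -0.8 kcal/mol. H4 goes from the carbon C4 to the carbon C13, and the second reaction's zero-point step, -6.2 kcal/mol, lies below the first tenth of the 830 reactions from one molecule, where a hydrogen goes from carbon to carbon: median -3.7, first and last tenth -5.2 and -2.7 kcal/mol. Last, furan against bicyclic hydrocarbon: in electronic energy the second reaction's barrier is the higher by 1.7 kcal/mol; in free energy (low modes after Grimme, 1 M) the first reaction's is, by 2.8 kcal/mol: the order has turned round.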